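The dimethoxymethyl member: `COC(OC)[C:1]#[N+:2][CH-:4][C:9](C)=[C:3](C)[CH3:10]>>COC(OC)/[CH:1]=[N:2]/[CH:4]=[C:9](/C)[C:3](C)=[CH2:10]`. The cyano member: `C[C:3]([CH3:10])=[C:9](C)[CH-:4][N+:2]#[C:1]C#N>>C[C:3](=[CH2:10])/[C:9](C)=[CH:4]\[N:2]=[CH:1]\C#N`. The two reactions drawn here belong to one class: read from left to right, each is a [1,6] shift of hydrogen from a methyl group, cis to the dipole on the far carbon of the vinyl group, to the nitrile carbon of a C-vinyl nitrile ylide, giving a 2-azatriene.

Both reactions share one framework: the nitrile ylide unit C1, N2, C4, with a formal positive charge on N2 and a formal negative charge on C4. C4 is bonded to the vinyl carbon C9, which bears a methyl group and is double-bonded to C3. C3 carries two methyl groups, and one of them, C10, holds the hydrogen H10. In both members the same atoms react: the C10-H10 bond breaks and the C1-H10 bond forms. Along the chain, C10-C3 rises to a double bond, C3-C9 drops to a single bond, C4-C9 rises to a double bond, and C1-N2 drops from a triple to a double bond. The formal charges on N2 and C4 are gone in the products. The one group that is changed stands directly on C1, the atom that gains the bond to H10: the dimethoxymethyl member has a carbon bearing one hydrogen and two methoxy groups there, and the cyano member has a cyano group. Each product is an open chain running from the methylene end C10 through C3, C9, C4 and N2 to C1, which bears the former H10 and the group of its member; methyl groups stay on C3 and C9.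

Two barriers that lie 1.0 kcal/mol or less apart count as too close to call; the zero of both barriers is the reactant at its lowest located minimum; both levels use one set of geometries, optimised at B3LYP-D3(BJ)/def2-SVP; every barrier below is an electronic energy in the gas phase. The dimethoxymethyl member comes to a barrier of 12.6 kcal/mol at B3LYP-D3(BJ)/def2-SVP, the cyano member to one of 13.9 kcal/mol; the gap is 1.3 kcal/mol, and the lower barrier is the dimethoxymethyl member's. At B3LYP-D3(BJ)/def2-TZVP the calculation gives 13.6 kcal/mol for the dimethoxymethyl member and 15.0 kcal/mol for the cyano member; the gap is 1.4 kcal/mol, and the lower barrier is the dimethoxymethyl member's. From B3LYP-D3(BJ)/def2-SVP to B3LYP-D3(BJ)/def2-TZVP the dimethoxymethyl member's barrier moves by +1.0 kcal/mol and the cyano member's by +1.1 kcal/mol; the gap between the two, counted as the cyano member's barrier less the dimethoxymethyl member's, changes from +1.3 kcal/mol to +1.4 kcal/mol, by 0.1 kcal/mol. Across 162 counted pairs of 148 reactions in this class, the same change of level moves a barrier by 1.3 kcal/mol in the median and a pair's gap by 0.3 kcal/mol, sizes without sign; eight of ten gaps move by 0.6 kcal/mol or less; of the 55 pairs whose gap is called at B3LYP-D3(BJ)/def2-SVP, the order at B3LYP-D3(BJ)/def2-TZVP is the same in 46, the reverse in none and too close to call in 9; this pair is one of those counted. As for a further pair of this class, the gap at B3LYP-D3(BJ)/def2-TZVP is estimated as the gap at B3LYP-D3(BJ)/def2-SVP, plus or minus 0.6 kcal/mol in eight cases of ten; a barrier by itself moves by 1.3 kcal/mol in the median, at least twice as far as a gap (0.3 kcal/mol); what is counted is what the change of level does to a pair's gap, not the error of either level. This pair's own move of the gap, 0.1 kcal/mol, lies within the 0.6 kcal/mol that covers eight cases of ten; and the order stands: the lower barrier is the dimethoxymethyl member's at B3LYP-D3(BJ)/def2-SVP and at B3LYP-D3(BJ)/def2-TZVP.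

How often such an estimate holds was counted on some computed cases of the class; for further cases it may hold less often.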